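The question is which bonds change in `C[c:2]1[cH:5][cH:9]oc(=O)[cH:3]1.CO[C:8]#[C:6]C>>CO[C:8]1=[C:6](C)[C@@H:9]2OC(=O)[C@H:3]1[C:2](C)=[CH:5]2`, and how high the calculation puts the barrier of this step.

The step drawn here, read from left to right, is a Diels-Alder reaction of a 2-pyrone with an alkyne.

The bonds to be made are C3-C8 and C9-C6, both new carbon-carbon single bonds, and no bond breaks. In the pyrone, a six-membered ring holding one oxygen, C3 carries one hydrogen and stands beside the carbonyl carbon, while C9 carries one hydrogen and stands on the ring oxygen. C2, between C3 and C5, bears a methyl group. In the alkyne, C8 bears a methoxy group and C6 a methyl group. Within the pyrone, C3-C2 drops to a single bond, C5-C9 drops to a single bond, and C2-C5 rises to a double bond. C8-C6 drops from a triple to a double bond. The product is bicyclic: a new six-membered carbon ring runs through C3, C8, C6, C9, C5 and C2, and the ring oxygen and the carbonyl carbon form a two-atom bridge from C9 to C3.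

The structures are the gas-phase ones throughout, and a solvent model is laid on them in single-point calculations; as its zero a barrier has the separated molecules; the barriers told here are electronic energies, all at B3LYP-D3(BJ)/def2-SVP. From the gas phase to a conductor-like polarizable continuum model of toluene this step's barrier goes from 19.9 kcal/mol to 20.9 kcal/mol: the change of medium shifts the barrier by +1.0 kcal/mol. In the class as counted, 389 steps, the same change of medium shifts the barrier by +0.7 kcal/mol in the median, and by +0.3 kcal/mol to +1.2 kcal/mol in eight of ten; this step belongs to those counted and lies within that span. Where a further step of this class comes in, add 0.7 kcal/mol to its barrier in the gas phase to estimate the one in the conductor-like model of toluene; the margin on that is 0.5 kcal/mol (so far does the span reach from its median); such a margin leaves the continuum model's own error aside; the margin of this class is larger than half of its median shift (0.5 kcal/mol against 0.7 kcal/mol): in eight of ten counted steps the barrier shifts the same way, by +0.3 kcal/mol at one end and +1.2 kcal/mol at the other. For the step at hand, 19.9 kcal/mol plus 0.7 kcal/mol gives 20.6 kcal/mol, beside 20.9 kcal/mol computed in the conductor-like model of toluene, a distance of 0.3 kcal/mol, inside the margin; with nothing added the gap would be 1.0 kcal/mol.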